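`C[N:7](C)C.C1C[CH:4]([Cl:2])C1`

One group differs between these two reactions: the ring that carries Cl2. The cyclobutyl member starts from `[Cl:2][CH:4]1CCC1`, with C4 in a four-membered ring; the cyclopentyl member starts from `[Cl:2][CH:4]1CCCC1`, with C4 in a five-membered ring. The partner in both is `CN(C)C`. Written out for the cyclobutyl member, the step is `C[N:7](C)C.C1C[CH:4]([Cl:2])C1>>C[N+:7](C)(C)[CH:4]1CCC1.[Cl-:2]`. In both members N7-C4 forms and C4-Cl2 breaks. C4 belongs to the varied ring, and C4 is also the atom that gains one bond and loses another: the change reaches the reacting carbon itself.

What has to be known before anything can be said about this change? How high is the barrier in each member? How far has each bond come at the transition state, what charge sits on the atoms of the breaking bond, and where does each step end?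

Take the barrier at the outset, with its conditions stated: barriers are counted from the separated molecules; the geometries were optimised in that medium too; unless something else is named they are given in electronic energy, in a conductor-like polarizable continuum model of acetonitrile, at ωB97M-V/def2-TZVP//B3LYP-D3(BJ)/ma-def2-SVP (with p functions on hydrogen). In the calculation, going from the cyclobutyl member to the cyclopentyl member lowers the barrier in electronic energy above the separated molecules at ωB97M-V/def2-TZVP//B3LYP-D3(BJ)/ma-def2-SVP (with p functions on hydrogen) in a conductor-like polarizable continuum model of acetonitrile by 3.6 kcal/mol, from 19.1 kcal/mol to 15.5 kcal/mol.

The structures at the top of each climb are the next thing to inspect. For these, bond orders are Wiberg bond orders in the IAO basis and charges are IAO charges, at B3LYP-D3(BJ)/ma-def2-SVP (with p functions on hydrogen). Both reacting bonds meet at C4, the atom inside the varied ring. Start with C4-Cl2, then take N7-C4: how much of its change in bond order has each made in the two members? The two members are about the same in the share of its change in bond order that N7-C4 has made, the share of its change in bond order that C4-Cl2 has made and the charge on N7, all at the transition state.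

Within each member, which of the two bonds has come further? At the transition state of the cyclobutyl member, C4-Cl2 is further along than N7-C4, and at the transition state of the cyclopentyl member, N7-C4 is less advanced than C4-Cl2. And where do these saddle points lie along the path? The transition state is early in both members.

A careful reader still wants the two atoms of the breaking bond, one member at a time. The optimised saddle point carries a charge of 0.09 e on C4 at the transition state of the cyclobutyl member and a charge of -0.66 e on Cl2. Its counterpart carries a charge of 0.11 e on C4 at the transition state of the cyclopentyl member and a charge of -0.68 e on Cl2.

Where does each step end? The products are chloride and a cation with four carbons on N7, `C[N+](C)(C)C1CCC1` in one case and `C[N+](C)(C)C1CCCC1` in the other. For the energy of that step, the reaction energy in electronic energy between the separate, relaxed molecules of the two sides at ωB97M-V/def2-TZVP//B3LYP-D3(BJ)/ma-def2-SVP (with p functions on hydrogen) in a conductor-like polarizable continuum model of acetonitrile for the cyclopentyl member, -18.0 kcal/mol, is higher than that for the cyclobutyl member, -19.5 kcal/mol.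

One check remains: what does the method that optimised the geometries give for the two barriers? The barrier in electronic energy above the separated molecules at B3LYP-D3(BJ)/ma-def2-SVP (with p functions on hydrogen) in a conductor-like polarizable continuum model of acetonitrile for the cyclobutyl member, 11.3 kcal/mol, is higher than that for the cyclopentyl member, 7.3 kcal/mol.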